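What the forecaster could see were the structures, the list of bonds that change, the level, the medium and the question asked; it saw no number of the calculation. The step as drawn is `C[NH:1][C:7]#N.N/[N:2]=[CH:3]/N>>C[NH:1][C@@H:3](N)[N:2](N)[C:7]#N`. Partner A is `N/[CH:3]=[N:2]/N`, which bears N2 and C3, and partner B is `C[NH:1][C:7]#N`, which bears N1 and C7. In partner B, N1 carries a methyl group and a hydrogen, and it is joined to C7, the carbon of a cyano group. In partner A, N2 and C3 are joined by a double bond, N2 carries an amino group, and C3 carries a hydrogen and a second amino group. In the drawn product, C3 has four single bonds, to its hydrogen, its amino group, N1 and N2, and N2 carries its amino group and the cyano group. Two bonds form, N1-C3 and C7-N2. One bond breaks, N1-C7. C3-N2 drops to a single bond. The cyano group thus passes from N1 to N2, and N1 ends up on C3. The reacting atoms N1, C7, N2 and C3 form a ring of four atoms at the transition state.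

The forecaster reasoned that a four-centre shift of this kind would be costly. It argued that the migrating carbon would have to bond to two nitrogens at once with poor orbital overlap. It thought that N1-C7 would be a strong bond, stiffened by delocalisation of the nitrogen lone pair into the cyano group. Against those costs, the forecaster argued that a small linear cyano group should bridge readily and that N2 should be nucleophilic, activated by its adjacent amino group. The forecaster concluded that the barrier would not be extreme. For the geometry, the forecaster pictured the cyano carbon roughly midway between the two nitrogens. It reasoned that C7 should stay slightly closer to N1 because N1-C7 should be the strong bond. It concluded that a nearly symmetric bridge and a partly pyramidalised C3 would make the transition state central.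

The calculation yields a single imaginary frequency of 297i cm-1, and the path has a single stage. How stretched is the link that C7 leaves? The computed geometries give an N1-C7 distance of 1.33 Å at the reactant end of the path and an N1-C7 distance of 1.49 Å at the transition state. The forecast of 1.75 Å for N1-C7 was 0.26 Å too long. On the other side of C7, the optimised structures have a C7-N2 distance of 1.34 Å at the product end of the path and a C7-N2 distance of 1.53 Å at the transition state. The forecast of 1.85 Å for C7-N2 was 0.32 Å too long. Between the two nitrogens and the carbon they share, N1-C7 at the transition state, 1.49 Å, is shorter than C7-N2, 1.53 Å. For the bond between N1 and C3, the calculation has an N1-C3 distance of 2.08 Å at the transition state and an N1-C3 distance of 1.43 Å at the product end of the path.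

Lengths alone leave open how far each bond has come, and bond orders offer a second gauge. For these, the charges are IAO charges and the bond orders are of Wiberg's kind, in the IAO basis, at B3LYP-D3(BJ)/def2-SVP. The computed values are C7-N2 with a bond order of 0.77 at the transition state, N1-C7 with a bond order of 0.85 and N1-C3 with a bond order of 0.38. The double bond drawn in partner A appears with C3-N2 with a bond order of 1.09. Measured against both ends of the path, C7-N2 has made 65% of its change in bond order, whereas N1-C3 has made 37% of its change in bond order. For the link that C7 leaves, N1-C7 has made 32% of its change in bond order. Along the path N1-C3 lags behind C7-N2, and along the path N1-C7 lags behind C7-N2. On average the three forming and breaking bonds stand at 44% of their change in bond order at the transition state. The blind forecast that the transition state would be central holds: the saddle point is central.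

Which atoms move in the motion that crosses the saddle? N1-C3 makes up 85% of the stretching of the three forming and breaking bonds in the imaginary mode, while C7-N2 makes up 9% of the stretching of the three forming and breaking bonds in the imaginary mode and N1-C7 makes up 6% of the stretching of the three forming and breaking bonds in the imaginary mode. What charge passes between the two molecules? Partner A has given up 0.27 e of charge at the transition state, and partner B has taken up 0.27 e of charge at the transition state. At the carbon that receives N1, the calculation pairs C3 with a charge of 0.06 e at the reactant end of the path with C3 with a charge of 0.22 e at the transition state.

What remains is the cost of reaching this structure. For the energies, the level is ωB97M-V/def2-TZVP//B3LYP-D3(BJ)/def2-SVP in the gas phase and the energies are given in electronic energy, unless something else is named; a barrier is counted from the separated molecules. Deforming each molecule into its shape at the saddle point comes at a price: the electronic distortion energy of partner A at B3LYP-D3(BJ)/def2-SVP in the gas phase, 39.1 kcal/mol, is larger than that of partner B, 32.0 kcal/mol. Set against that price, the calculation gives an electronic interaction energy of -30.0 kcal/mol between the two distorted partners at the transition state at B3LYP-D3(BJ)/def2-SVP in the gas phase. The last question is the height of the step. With the saddle point and the minima on both sides kept as optimised at B3LYP-D3(BJ)/def2-SVP, the barrier in electronic energy above the separated molecules in the gas phase comes to 41.0 kcal/mol at B3LYP-D3(BJ)/def2-SVP, 47.1 kcal/mol at M06-2X/def2-TZVP and 45.3 kcal/mol at ωB97M-V/def2-TZVP. The blind forecast of 45.0 kcal/mol for the barrier in electronic energy above the separated molecules at ωB97M-V/def2-TZVP//B3LYP-D3(BJ)/def2-SVP in the gas phase was 0.3 kcal/mol too low, which counts as a hit.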